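Student: In `FC(F)(F)[C:1]#[N+:6][S-:4].CO[C@H](C)[CH:8]=[O:5]>>CO[C@H](C)[C@@H:8]1[C:1](C(F)(F)F)=[N:6][S:4][O:5]1`, how far along the path does the transition state lie, and how high is the barrier?

Tutor: Let us read the drawing from left to right, and come to the height only once we have the geometry. The step drawn here, read from left to right, is a 1,3-dipolar cycloaddition of a nitrile sulfide to a carbonyl group. This way round is computed here as a rival to the other one; whether partners of these two kinds take it in an experiment is not said here. Partner A is `FC(F)(F)[C:1]#[N+:6][S-:4]`, which bears C1, S4 and N6, and partner B is `CO[C@H](C)[CH:8]=[O:5]`, which bears O5 and C8. Two bonds form, C1-C8 and S4-O5. C1-N6 is drawn triple on the left and double on the right, and C8-O5 is drawn double on the left and single on the right. C1 carries the trifluoromethyl group. C8 carries a hydrogen and a neighbouring stereocentre with a methoxy group and a methyl group. The product holds a five-membered ring.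

So what must we ask? How long are the two forming bonds at the saddle point, and which partner gives electrons?

The optimised saddle point has lengths of 2.01 Å for C1-C8 and 2.46 Å for S4-O5 at the transition state. The finished ring has C1-C8 at 1.53 Å at the product end of the path and S4-O5 at 1.72 Å. Which motion carries the molecules across? The saddle point has a single imaginary frequency of 390i cm-1. Of the stretching of the two forming bonds in the imaginary mode, C1-C8 makes up 78%.

Now we need a measure of bonding. Charges are IAO charges and bond orders are Wiberg bond orders in the IAO basis, at B3LYP-D3(BJ)/def2-SVP. How far has each forming bond come? The saddle point carries C1-C8 with a bond order of 0.41 at the transition state and S4-O5 with a bond order of 0.26. C1-C8 has covered 43% of the way to its product bond order, and S4-O5 has covered 31% of the way to its product bond order. And the two bonds drawn as multiple bonds on the left? There we find C1-N6 with a bond order of 2.01 and C8-O5 with a bond order of 1.55. Does the path pause on the way? Along the path the bonds change in one stage. That brings us to your question of position: the two forming bonds have made 37% of their change in bond order on average at the transition state, and this is an early transition state.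

Which partner gives electrons? Partner A has given up 0.15 e of charge at the transition state, and partner B has taken up 0.15 e of charge at the transition state. At the sulfur of partner A we read S4 with a charge of -0.02 e at the reactant end of the path and S4 with a charge of 0.29 e at the transition state.

Now the height. Barriers are counted from the separated molecules; unless something else is named they are given in electronic energy, in the gas phase, at ωB97M-V/def2-TZVP//B3LYP-D3(BJ)/def2-SVP. The calculation gives a barrier in electronic energy above the separated molecules at ωB97M-V/def2-TZVP//B3LYP-D3(BJ)/def2-SVP in the gas phase that comes to 9.7 kcal/mol. Where does the step end? It ends with a reaction energy in electronic energy between the separate, relaxed molecules of the two sides at ωB97M-V/def2-TZVP//B3LYP-D3(BJ)/def2-SVP in the gas phase that comes to -37.9 kcal/mol.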